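`C1CC1[CH2:8][OH:6].C1C[C:7](=[O:4])C1>>C1CC1[CH:8]=[O:6].C1C[CH:7]([OH:4])C1`

`FC(F)[CH2:8][OH:6].C1C[C:7](=[O:4])C1>>FC(F)[CH:8]=[O:6].C1C[CH:7]([OH:4])C1`

Taken from left to right as drawn, the one reaction is an uncatalysed transfer of two hydrogens from an alcohol to a carbonyl group and so is the other.

The single change from the cyclopropyl member to the difluoromethyl member is the group on C8: a three-membered carbon ring, bonded through one ring carbon, in the cyclopropyl member, and a carbon bearing two fluorines and one hydrogen in the difluoromethyl member. On the left-hand side of each member stand a primary alcohol, with O6 and H8 on C8 and H6 on O6, and cyclobutanone, with O4 double-bonded to C7. On the right-hand side stand an aldehyde, with C8 double-bonded to O6, and cyclobutanol, with H8 and O4 on C7 and the former H6 on O4. Two bonds are new on the right-hand side, H8-C7 and H6-O4, and two are gone, H8-C8 and O6-H6. C8-O6 is a double bond on the right-hand side, and C7-O4 is a single bond there. The changed group is bonded to C8 on both sides, in the alcohol on the left and in the aldehyde on the right, and it therefore sits on an atom whose bonds change. On the left-hand side, its attachment atom is two bonds from O6 and from H8, and three from H6. C7 and O4 stand further off, in the other molecule, on both sides.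

One definition serves both members: right-hand side less left-hand side, taken between the separate, relaxed molecules of the two sides; what is compared throughout is the electronic reaction energy at B3LYP-D3(BJ)/def2-SVP; in the solvent model no structure is relaxed again: reactants and products stand as optimised in the gas phase; two reaction energies within 1.0 kcal/mol of each other are too close to call; otherwise the more negative one is named as the lower.

The reaction energies in the gas phase are 1.4 kcal/mol (the cyclopropyl member) and 13.3 kcal/mol (the difluoromethyl member): the cyclopropyl member is lower in reaction energy by 11.9 kcal/mol.

The cyclopropyl member's reaction energy in a conductor-like polarizable continuum model of acetonitrile amounts to 1.7 kcal/mol, the difluoromethyl member's to 14.4 kcal/mol, so that the cyclopropyl member lies 12.7 kcal/mol lower.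

The difference, the difluoromethyl member's reaction energy less the cyclopropyl member's, is what a formal exchange would cost or give: the difluoromethyl member's reaction forwards together with the cyclopropyl member's backwards.

The cyclopropyl member's reaction energy shifts by +0.3 kcal/mol between the gas phase and the conductor-like model of acetonitrile; the difluoromethyl member's shifts by +1.1 kcal/mol; the difference between the two changes by 0.8 kcal/mol, from +11.9 kcal/mol to +12.7 kcal/mol.

The count for this class covers 242 pairs built from 215 reactions: the median shift of a reaction energy is 0.8 kcal/mol in size, the median change of a difference 0.5 kcal/mol; eight in ten differences change by 1.1 kcal/mol or less; a lower member is named in the gas phase in 153 pairs; in the conductor-like model of acetonitrile that member stays lower in 143, gives way in none, and the call is too close in 10; this pair is part of that count.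

On a further pair from this class, estimate the difference in the conductor-like model of acetonitrile by the one in the gas phase; eight times out of ten the two lie within 1.1 kcal/mol; the lower member stays the lower in 143 of 153 pairs that can be ranked; the 0.5 kcal/mol of a difference compares with 0.8 kcal/mol for a reaction energy on its own: larger, though not double; agreement between the two settings is counted; the accuracy of the continuum model is a separate matter.

In this pair the difference changes by 0.8 kcal/mol, within the rule's 1.1 kcal/mol; the ranking is the same both times: the cyclopropyl member lies lower in the gas phase and in the conductor-like model of acetonitrile.

How often such an estimate holds was counted on some computed cases of the class; for further cases it may hold less often.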